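How high is the barrier of this step, when one saddle point seems to carry so many different numbers?

Look first at what is drawn: `CC1(C)[CH:5]=[CH:4][CH:2]=[CH:6]1.NC(=O)[CH:8]=[CH2:7]>>CC1(C)[C@@H:5]2[CH:4]=[CH:2][C@H:6]1[C@H:8](C(N)=O)[CH2:7]2`. On the left stands a five-membered ring with two double bonds and a carbon that bears two methyl groups. C5 and C6 are the ring carbons next to that methyl-bearing carbon. In the second molecule, C8 carries the carbamoyl group and C7 is a methylene end. The drawing asks for two new bonds: C5-C7 forms and C6-C8 forms. C4-C2 rises to a double bond, and C5-C4, C2-C6 and C7-C8 each drop to a single bond. The saddle point we follow is the exo one, and its reacting atoms form a ring of six atoms. The step drawn here, read from left to right, is a Diels-Alder reaction.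

Now ask what the structures alone would lead a reader to think. The forecaster reasoned that the amide group on C8 should be a weaker activator than an aldehyde or a nitrile. It expected the two methyl groups to worsen both the barrier and the reaction energy slightly. The forecaster argued that the reaction should run strongly downhill because two pi bonds would become two sigma bonds.

Take the plainest count first. Unless something else is named, barriers are counted from the separated molecules and given in electronic energy, in the gas phase, at ωB97M-V/def2-TZVP//B3LYP-D3(BJ)/def2-SVP. On that count the step costs a barrier of 20.8 kcal/mol at ωB97M-V/def2-TZVP//B3LYP-D3(BJ)/def2-SVP in the gas phase, in electronic energy, above the separated molecules. The blind forecast of 17.5 kcal/mol for the barrier in electronic energy above the separated molecules at ωB97M-V/def2-TZVP//B3LYP-D3(BJ)/def2-SVP in the gas phase came out 3.3 kcal/mol too low.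

Now let the molecules vibrate. With zero-point energy included, the saddle point stands at a barrier of 22.7 kcal/mol at ωB97M-V/def2-TZVP//B3LYP-D3(BJ)/def2-SVP in the gas phase, in electronic energy with zero-point energy, above the separated molecules. Enthalpy comes next, with a barrier of 21.8 kcal/mol at ωB97M-V/def2-TZVP//B3LYP-D3(BJ)/def2-SVP in the gas phase, in enthalpy, above the separated molecules. Harmonic free energy brings the count to a barrier of 35.8 kcal/mol at ωB97M-V/def2-TZVP//B3LYP-D3(BJ)/def2-SVP in the gas phase, in free energy (harmonic, 1 atm), above the separated molecules. The treatment of low modes after Grimme places each vibration's entropy between that of a harmonic oscillator and that of a free rotor, the closer to the rotor the softer the vibration, while zero-point energy and enthalpy stay harmonic. With that treatment the count comes to a barrier of 36.2 kcal/mol at ωB97M-V/def2-TZVP//B3LYP-D3(BJ)/def2-SVP in the gas phase, in free energy (low modes after Grimme, 1 atm), above the separated molecules. Switching the standard state, the harmonic treatment gives a barrier of 33.9 kcal/mol at ωB97M-V/def2-TZVP//B3LYP-D3(BJ)/def2-SVP in the gas phase, in free energy (harmonic, 1 M), above the separated molecules. The low-mode treatment in that standard state gives a barrier of 34.3 kcal/mol at ωB97M-V/def2-TZVP//B3LYP-D3(BJ)/def2-SVP in the gas phase, in free energy (low modes after Grimme, 1 M), above the separated molecules.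

Where does the count begin? So far it began at the separated molecules. The complex that the two molecules form is the other starting point, and from it the saddle point lies at a barrier of 24.3 kcal/mol at ωB97M-V/def2-TZVP//B3LYP-D3(BJ)/def2-SVP in the gas phase, in electronic energy, above the complex of the two partners. From that complex, harmonic free energy in the same standard state gives a barrier of 30.9 kcal/mol at ωB97M-V/def2-TZVP//B3LYP-D3(BJ)/def2-SVP in the gas phase, in free energy (harmonic, 1 M), above the complex of the two partners.

Where does the step lead? It leads to `CC1(C)[C@@H]2C=C[C@H]1[C@H](C(N)=O)C2`. The two sides differ by a -29.1 kcal/mol reaction energy at ωB97M-V/def2-TZVP//B3LYP-D3(BJ)/def2-SVP in the gas phase, in electronic energy, between the separate, relaxed molecules of the two sides. The blind forecast of -26.0 kcal/mol for the reaction energy in electronic energy between the separate, relaxed molecules of the two sides at ωB97M-V/def2-TZVP//B3LYP-D3(BJ)/def2-SVP in the gas phase came out 3.1 kcal/mol too high. The path itself has a -25.3 kcal/mol reaction energy at ωB97M-V/def2-TZVP//B3LYP-D3(BJ)/def2-SVP in the gas phase, in electronic energy, between the minima at the two ends of the path. Another level gives a -21.4 kcal/mol reaction energy at B3LYP-D3(BJ)/def2-SVP in the gas phase, in electronic energy, between the minima at the two ends of the path.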